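How much do two kinds of calculation differ on the barrier of this step, and what do I allow for on a next step of its kind?

Look at the drawing first, at the groups on the reacting atoms: `[H]/N=C1/C[C:3](=O)[N:4]1/[CH:8]=[N:6]/[H]>>[H]/N=C1/C[C:3](=O)[NH:6][CH:8]=[N:4]1`.

The steps classed with this one are steps that start from one molecule, taken from two public data sets and computed anew; they share one pattern of bonds with it: a carbon-nitrogen bond forms, a carbon-nitrogen bond breaks, a carbon-nitrogen single bond becomes a double bond and a carbon-nitrogen double bond becomes a single bond.

Membership goes by the changing bonds and by which of them share an atom, not by what else the molecule bears; the largest member has 9 non-hydrogen atoms.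

The reactant holds a four-membered ring made of N4, the carbonyl carbon C3, a methylene carbon and a carbon that carries an exocyclic imine group. N4 is the ring nitrogen: it is bonded to C3 and to the imine-bearing ring carbon, and its third bond goes to a side chain. In that side chain, C8 bears one hydrogen and is double-bonded to N6, and N6 bears one hydrogen. C3 bears the carbonyl oxygen and the methylene carbon of the ring.

In this step the new bond N6-C3 forms, joining the end of the side chain to the carbonyl carbon. C3-N4 breaks, which opens the four-membered ring. C8-N4 rises to a double bond, and N6-C8 drops to a single bond. At the saddle point the reacting atoms C3, N4, C8 and N6 form a ring of four atoms.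

The product has a new six-membered ring. In it, N6 bears C3, C8 and its hydrogen, and N4 bears no hydrogen and is double-bonded to C8.

Geometries from B3LYP-D3(BJ)/def2-SVP; on them electronic energies in the gas phase, barriers from the minimum at the reactant end of the path.

The barrier of this step: 49.4 kcal/mol at M06-2X/def2-TZVP; 47.6 kcal/mol at ωB97M-V/def2-TZVP; the move, -1.8 kcal/mol.

That move has a median of -1.7 kcal/mol in its class (83 steps computed alike) and runs from -2.7 kcal/mol to -1.2 kcal/mol in eight of ten: this step lies inside that span.

What carries over to a next step computed alike is the barrier at M06-2X/def2-TZVP plus the class's median, with an allowance of 1.0 kcal/mol, as an estimate of the barrier at ωB97M-V/def2-TZVP: eight of ten or more of the counted steps lay inside.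

With nothing added this step's barriers at M06-2X/def2-TZVP and at ωB97M-V/def2-TZVP lie 1.8 kcal/mol apart; the class's median added gives a sum of 47.7 kcal/mol, 0.1 kcal/mol away: within the allowance.

The 83 steps counted include this step.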